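Start with the groups on the reacting atoms, as you find them in this drawing: `Cl[C:6]#[N+:2][N-:5]c1ccccc1.C[C:1]#[C:3]c1ccoc1>>C[c:1]1[n:5](-c2ccccc2)[n:2][c:6](Cl)[c:3]1-c1ccoc1`. As drawn, from left to right, this step is a 1,3-dipolar cycloaddition of a nitrile imine to an alkyne. What does the left side hold? One molecule is a chain of three reacting atoms: C6, N2 and N5. C6 carries a chlorine atom, and N5 carries a phenyl ring. C6 is joined to N2 by a triple bond, N2 is joined to N5 by a single bond, and the drawing puts a positive formal charge on N2 and a negative one on N5. The other molecule is an alkyne with C1 and C3 as its triple-bonded carbons. C1 carries a methyl group, and C3 carries a furan ring, attached through one of its carbons. What stands on the right? You find one neutral molecule, a pyrazole: a five-membered ring with two neighbouring nitrogen atoms. Which bonds are new? C6-C3 forms, joining the chlorine-bearing carbon to the furan-bearing carbon. N5-C1 forms, joining the phenyl-bearing nitrogen to the methyl-bearing carbon. And which bonds are gone? Among the labelled atoms, none: each pair joined on the left is still joined on the right. C6-N2 and C3-C1, both drawn triple on the left, stand as bonds of the ring on the right. The formal charges on N2 and N5 are absent from the product. Both reaction energies are differences between the separate, relaxed molecules of the two sides, product side less reactant side; the class is one in which two molecules become one; the level is B3LYP-D3(BJ)/def2-SVP in the gas phase, for geometries and harmonic frequencies too. This step has an electronic reaction energy of -109.9 kcal/mol; with zero-point energy it stands at -104.7 kcal/mol: a correction of +5.2 kcal/mol. Zero-point energy is what vibrations hold even at absolute zero; where two molecules join, part of their translation and rotation turns into new vibrations, which add to the product side's zero-point energy. Over 22,029 computed steps of every class in which two molecules become one (up to 28 non-hydrogen atoms), +4.5 kcal/mol is the median correction, and from +3.4 kcal/mol to +5.6 kcal/mol lie four in five; where no class is known, add 4.5 kcal/mol to the electronic reaction energy and keep a margin of 1.1 kcal/mol. That margin comes from the classes counted, most of them cycloadditions, and holds less often outside them. Narrowed to this class (384 counted steps) the median correction is +5.8 kcal/mol and four in five fall between +5.3 kcal/mol and +7.0 kcal/mol; this step lies under that range. The reaction energy with zero-point energy of a further step of this class is estimated by its electronic reaction energy plus 5.8 kcal/mol, the margin being 1.2 kcal/mol, that range's farthest reach from its median; what the margin covers is the correction's spread, not the error of a reaction energy. On this step, by the count of molecules alone, -109.9 kcal/mol plus 4.5 kcal/mol gives -105.4 kcal/mol, 0.7 kcal/mol from the computed -104.7 kcal/mol: inside the count's margin of 1.1 kcal/mol. With the class's median instead, -109.9 kcal/mol plus 5.8 kcal/mol makes -104.1 kcal/mol, 0.6 kcal/mol away from the computed -104.7 kcal/mol, inside the class's margin of 1.2 kcal/mol; here the class's rule comes nearer; a step beyond the end of the class's range that lies nearer the median can still lie inside the class's margin, which is that range's longer side.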